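`C[CH:9]=[CH2:3].NO[CH:6](N)[OH:1]`

I start with the ring. Six atoms take part: C6, H6, C9, C3, H1, O1, and back to C6. At the saddle point these reacting atoms form a ring of six.

I read the two molecules. One is propene, `C[CH:9]=[CH2:3]`. C9 and C3 share the double bond. The other is `NO[CH:6](N)[OH:1]`. Its C6 carries H6 and also O1, and O1 carries H1. So this molecule has two hydrogens to hand over, one on carbon and one on oxygen.

Now the bonds. H6-C6 breaks. C9-H6 forms. That moves H6 from C6 to C9. H1-O1 breaks. C3-H1 forms. That moves H1 from O1 to C3. Two bonds break, two bonds form. C9-C3 drops to a single bond. C6-O1 rises to a double bond. I check the products: `C[CH2:9][CH3:3]` is propane, and `NO[C:6](N)=[O:1]` has the new carbonyl group. The bookkeeping closes. The whole step is `C[CH:9]=[CH2:3].NO[CH:6](N)[OH:1]>>NO[C:6](N)=[O:1].C[CH2:9][CH3:3]`.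

What is still open? How high is the saddle point above the two molecules? And how does that number depend on the level that evaluates it? I settle the convention before any energy: the level is B3LYP-D3(BJ)/def2-SVP in the gas phase and the energies are given in electronic energy, unless something else is named; a barrier is counted from the separated molecules. The saddle point and the minima on both sides were optimised there. Every other level is a single point on those structures.

I take the geometry's own level at the start. The optimised structures yield a barrier of 26.4 kcal/mol in electronic energy above the separated molecules at B3LYP-D3(BJ)/def2-SVP in the gas phase. Next level, same structures. I get a barrier of 36.9 kcal/mol in electronic energy above the separated molecules at M06-2X/def2-TZVP//B3LYP-D3(BJ)/def2-SVP in the gas phase. Then the third. Here the calculation gives a barrier of 36.4 kcal/mol in electronic energy above the separated molecules at ωB97M-V/def2-TZVP//B3LYP-D3(BJ)/def2-SVP in the gas phase.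

Now the reaction energies, in the same order. The geometry's own level has a -39.3 kcal/mol reaction energy in electronic energy between the separate, relaxed molecules of the two sides at B3LYP-D3(BJ)/def2-SVP in the gas phase. The second level comes to a -34.7 kcal/mol reaction energy in electronic energy between the separate, relaxed molecules of the two sides at M06-2X/def2-TZVP//B3LYP-D3(BJ)/def2-SVP in the gas phase. The third has a -35.9 kcal/mol reaction energy in electronic energy between the separate, relaxed molecules of the two sides at ωB97M-V/def2-TZVP//B3LYP-D3(BJ)/def2-SVP in the gas phase.

What remains is the distance of each barrier from the geometry's own value. I keep the order of levels. Set against B3LYP-D3(BJ)/def2-SVP, M06-2X/def2-TZVP//B3LYP-D3(BJ)/def2-SVP raises the barrier, counted from the separated molecules, by 10.4 kcal/mol, both in electronic energy in the gas phase. Set against B3LYP-D3(BJ)/def2-SVP, ωB97M-V/def2-TZVP//B3LYP-D3(BJ)/def2-SVP raises the barrier, counted from the separated molecules, by 9.9 kcal/mol, both in electronic energy in the gas phase.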